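I start with the bonds in `CC(C)[C:6]#[N+:5][O-:3].Cl[CH:2]=[CH2:4]>>CC(C)[C:6]1=[N:5][O:3][CH2:4][C@@H:2]1Cl`. C6-C2 forms, and O3-C4 forms. Those are the two new bonds, and I commit to them. C2-C4 drops to a single bond. C6-N5 is drawn triple on the left and double on the right. Atom C6 carries the isopropyl group, C2 carries the chlorine, and C4 is the methylene end. Reading round the product, I go C6, N5, O3, C4, C2 and back to C6, so the drawn ring has five members. Nothing leaves; every atom of both molecules stays in the product.

The step drawn here, read from left to right, is a 1,3-dipolar cycloaddition of a nitrile oxide to an alkene.

Now I fix the structures. The saddle point and the minima on both sides were optimised at B3LYP-D3(BJ)/def2-SVP, and at that saddle point the reacting atoms form a ring of five atoms. Every other level I use is a single point on those same structures. Three questions are open for me. How high does this saddle point stand at each level? How far does each single-point barrier lie from the number at the optimisation level? What reaction energy goes with each?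

Unless something else is named, an energy here is an electronic energy at B3LYP-D3(BJ)/def2-SVP in the gas phase and a barrier is counted from the separated molecules.

I begin at the level of the geometry. For the saddle point I write down a barrier that comes to 9.6 kcal/mol in electronic energy above the separated molecules at B3LYP-D3(BJ)/def2-SVP in the gas phase. For the product I write down a reaction energy that comes to -43.2 kcal/mol in electronic energy between the separate, relaxed molecules of the two sides at B3LYP-D3(BJ)/def2-SVP in the gas phase. That pair is my reference, and I keep it fixed.

The single points come next. Three levels remain, and two of them carry the same functional. I take the odd one out now. It assigns the saddle point a barrier that comes to 14.4 kcal/mol in electronic energy above the separated molecules at ωB97M-V/def2-TZVP//B3LYP-D3(BJ)/def2-SVP in the gas phase. For the product it has a reaction energy that comes to -48.1 kcal/mol in electronic energy between the separate, relaxed molecules of the two sides at ωB97M-V/def2-TZVP//B3LYP-D3(BJ)/def2-SVP in the gas phase. I set that beside my reference. In electronic energy in the gas phase, the change from B3LYP-D3(BJ)/def2-SVP to ωB97M-V/def2-TZVP//B3LYP-D3(BJ)/def2-SVP raises the barrier, counted from the separated molecules, by 4.8 kcal/mol.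

Now the pair, which differ in basis set. I take one, then the other. The saddle point here carries a barrier that comes to 14.9 kcal/mol in electronic energy above the separated molecules at ωB97X-D/6-311+G(d,p)//B3LYP-D3(BJ)/def2-SVP in the gas phase. The product carries a reaction energy that comes to -45.7 kcal/mol in electronic energy between the separate, relaxed molecules of the two sides at ωB97X-D/6-311+G(d,p)//B3LYP-D3(BJ)/def2-SVP in the gas phase. Again I check against the reference. In electronic energy in the gas phase, the change from B3LYP-D3(BJ)/def2-SVP to ωB97X-D/6-311+G(d,p)//B3LYP-D3(BJ)/def2-SVP raises the barrier, counted from the separated molecules, by 5.3 kcal/mol.

One level is left. Its saddle point stands at a barrier that comes to 16.8 kcal/mol in electronic energy above the separated molecules at ωB97X-D/def2-TZVP//B3LYP-D3(BJ)/def2-SVP in the gas phase. Its product comes with a reaction energy that comes to -43.7 kcal/mol in electronic energy between the separate, relaxed molecules of the two sides at ωB97X-D/def2-TZVP//B3LYP-D3(BJ)/def2-SVP in the gas phase. One last check against the reference closes my list. In electronic energy in the gas phase, the change from B3LYP-D3(BJ)/def2-SVP to ωB97X-D/def2-TZVP//B3LYP-D3(BJ)/def2-SVP raises the barrier, counted from the separated molecules, by 7.2 kcal/mol.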